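Start with the groups on the reacting atoms in `COC(=O)C[C:9]#[N+:3][N-:2][CH:1]=[CH2:5]>>COC(=O)C[C:9]1=[N:3][N:2]=[CH:1][CH2:5]1`: C9 bears a methylene group that carries a methyl ester, and C5 is a methylene end with two hydrogens. The step drawn here, read from left to right, is a 1,5-electrocyclisation of an N-vinyl nitrile imine. What do you have on the left? You have an open chain: C9 is triple-bonded to N3, N3 carries the formal plus charge, its neighbour N2 carries the formal minus charge, and N2 is bonded to C1, which holds one hydrogen and a double bond to C5. What do you have on the right? You have a five-membered ring with the ester side chain outside it. Which bond is new? C9-C5 forms, and that closes the ring. Which bonds are gone? None: no bond breaks in this step. The triple bond C9-N3 drops to a double bond, C1-C5 drops to a single bond, and N2-C1 rises to a double bond. Both formal charges are gone on the right. What sits at C9 now? You find three neighbours: N3, C5 and the methylene of the side chain. And C5? It is the one ring atom with four single bonds. The geometries come from B3LYP-D3(BJ)/def2-SVP and stay the same at both levels; the comparison is of electronic energies in the gas phase; a reaction energy is the difference between the reactant and the product, each at its lowest located minimum. For this step the calculation gives a reaction energy of -38.9 kcal/mol at B3LYP/def2-SVP and of -40.1 kcal/mol at B3LYP-D3(BJ)/def2-SVP; that is a shift of -1.2 kcal/mol. In this class, with 133 steps counted, the same change of level shifts the reaction energy by -1.5 kcal/mol in the median, by -2.1 kcal/mol to -0.7 kcal/mol in eight of ten; among those counted, this step lies inside that span. For a further step of this class, the reaction energy at B3LYP-D3(BJ)/def2-SVP is estimated as the one at B3LYP/def2-SVP less 1.5 kcal/mol, give or take 0.8 kcal/mol, that span's farthest reach from its median; that margin is on the change of level alone. For this step the rule yields -38.9 kcal/mol less 1.5 kcal/mol, that is -40.4 kcal/mol; at B3LYP-D3(BJ)/def2-SVP the calculation gives -40.1 kcal/mol, 0.3 kcal/mol away, inside the margin. This step's reaction energy is better taken from ωB97M-V/def2-TZVP, which on the same geometries gives -52.4 kcal/mol.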